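The drawing on my desk is this one: `CO[C:7](=O)[C@@:8]1(C)[CH:5]=[CH:3][C:9](C#N)=[CH:2]1>>CO[C:7](=O)[C@@H:5]1[C:8](C)=[CH:2][C:9](C#N)=[CH:3]1`. The forecaster thought at once of the carbonyl carbon C7 and how it might reach from one ring carbon to the next. It reasoned that a flat carbon of this kind could hold on to two ring carbons at once.

Reading the drawing itself, the ring has five carbons: C8, C5, C3, C9 and C2. C8 carries the methyl group and the ester group, and C9 carries the cyano group. C7-C8 breaks and C7-C5 forms. In the same step C5-C3 and C9-C2 drop to single bonds, while C8-C2 and C3-C9 rise to double bonds. Nothing leaves the molecule. The product keeps the methyl group on C8 and the cyano group on C9, and C5 now holds the ester group along with a hydrogen. The step drawn here, read from left to right, is a [1,5]-sigmatropic shift of an acyl group around a cyclopentadiene ring.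

What would such a shift cost? The forecaster reasoned that the pi system of the carbonyl group could interact with the ring during the bridging. It concluded that this would make the shift cheaper than one with a migrating alkyl group. The forecaster expected the cyano group on C9 to pull electron density from the ring and nudge the barrier down a little. The forecaster pictured a near-symmetric bridge at the transition state. It expected the forming bond C7-C5 to come out a bit longer than the breaking bond C7-C8. It judged the position of the transition state central.

As a chemist I want three things from the calculation: how high the climb is, how long the two bonds to C7 are at the top, and how far the bond changes have gone there. What follows is electronic energy at ωB97X-D/def2-SVP on geometries from B3LYP-D3(BJ)/def2-SVP in the gas phase, with each barrier counted from the reactant at its lowest located minimum, wherever nothing else is named. Getting over the top of this shift costs a barrier of 29.5 kcal/mol at ωB97X-D/def2-SVP//B3LYP-D3(BJ)/def2-SVP in the gas phase, in electronic energy, above the reactant at its lowest located minimum. The blind forecast of 26.0 kcal/mol for the barrier in electronic energy above the reactant at its lowest located minimum at ωB97X-D/def2-SVP//B3LYP-D3(BJ)/def2-SVP in the gas phase came out 3.5 kcal/mol too low. Setting reactant against product, the step shows a -4.2 kcal/mol reaction energy at ωB97X-D/def2-SVP//B3LYP-D3(BJ)/def2-SVP in the gas phase, in electronic energy, between the reactant and the product, each at its lowest located minimum.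

The structure at the top has a single imaginary frequency of 600i cm-1. The bond being broken starts from a C7-C8 distance of 1.53 Å at the reactant end of the path, and the optimised structure has a C7-C8 distance of 1.93 Å at the transition state. The forecast of 2.12 Å for C7-C8 came out 0.19 Å too long. For the bond being made, the saddle point has a C7-C5 distance of 1.92 Å, and the path ends with a C7-C5 distance of 1.52 Å at the product end of the path. The blind forecast of 2.18 Å for C7-C5 at the transition state came out 0.26 Å too long. C7-C5 at the transition state, 1.92 Å, and C7-C8, 1.93 Å, are about the same. Of the stretching of the two forming and breaking bonds in the imaginary mode, C7-C5 makes up 51%.

Lengths are one measure, and bond orders are the other. The bond orders are of Wiberg's kind, in the IAO basis and the charges are IAO charges, at B3LYP-D3(BJ)/def2-SVP. The two bonds to C7 show a bond order of 0.40 for C7-C5 at the transition state and a bond order of 0.41 for C7-C8. Around the ring the calculation has a bond order of 1.33 for C8-C2 and a bond order of 1.35 for C3-C9. Next come a bond order of 1.38 for C5-C3 and a bond order of 1.38 for C9-C2. How far have the two bonds at C7 come? C7-C5 stands at 43% of its change in bond order, and C7-C8 stands at 56% of its change in bond order. The two forming and breaking bonds have made 49% of their change in bond order on average. Along the path the bonds change in one stage. The blind forecast that the transition state would be central holds: the transition state is central.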